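In `CS[C:1]([O:8][C:7](C)(C)[CH:3]=[CH2:9])=[S:4]>>CS[C:1](=[O:8])[S:4][CH2:9][CH:3]=[C:7](C)C`, S4-C9 forms. In the same step, O8-C7 breaks. The step drawn here, read from left to right, is a [3,3] rearrangement of an O-allylic thiono compound to the S-allylic thiolo compound, drawn as one step. The reactant is a xanthate ester: C1 is the thiocarbonyl carbon, doubly bonded to S4 and singly bonded to O8 and to the sulfur of a methylthio group. O8 carries C7, a carbon that bears two methyl groups and is joined to C3. C3 bears one hydrogen and is doubly bonded to C9, the methylene end of a vinyl group. The product is a dithiocarbonate in which C1 is a carbonyl carbon with O8 as its oxygen and two sulfur atoms beside it, S4 among them. S4 carries a chain that begins at C9, a methylene carbon, and runs through C3 to C7. C1-O8 rises to a double bond and S4-C1 drops to a single bond. C7-C3 rises to a double bond and C3-C9 drops to a single bond. At the saddle point the reacting atoms form a ring of six atoms, with a boat shape. The structures are the gas-phase ones throughout, and a solvent model is laid on them in single-point calculations; each barrier stands above the reactant at its lowest located minimum; the level is B3LYP-D3(BJ)/def2-SVP throughout, and the kind of energy is electronic. From the gas phase to a conductor-like polarizable continuum model of toluene this step's barrier goes from 17.1 kcal/mol to 15.9 kcal/mol: the change of medium shifts the barrier by -1.2 kcal/mol. Across the 367 steps counted in this class, the shifts centre on a median of -0.9 kcal/mol, with eight of ten inside -1.3 kcal/mol to -0.3 kcal/mol; this step belongs to those counted and lies within that span. With a further step of the class in view, its barrier in the gas phase less 0.9 kcal/mol stands for the one in the conductor-like model of toluene; the margin on that is 0.6 kcal/mol (so far does the span reach from its median); the margin takes up the spread of the shift: how near a continuum model comes to a real solvent is another matter; the margin of this class is larger than half of its median shift (0.6 kcal/mol against 0.9 kcal/mol): in eight of ten counted steps the barrier shifts the same way, by -1.3 kcal/mol at one end and -0.3 kcal/mol at the other. Carried out on this step, the rule gives 17.1 kcal/mol less 0.9 kcal/mol, that is 16.2 kcal/mol; computed in the conductor-like model of toluene, the barrier is 15.9 kcal/mol, and that leaves 0.3 kcal/mol, inside the margin; had nothing been taken off, 1.2 kcal/mol would lie between the two.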